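`[CH3:5][OH:4].C1CC1[CH:1]=[O:7]>>[CH2:5]=[O:4].C1CC1[CH2:1][OH:7]`

`[CH3:5][OH:4].CC(C)[CH:1]=[O:7]>>[CH2:5]=[O:4].CC(C)[CH2:1][OH:7]`

Each of the two reactions drawn here, read from left to right, is an uncatalysed transfer of two hydrogens from an alcohol to a carbonyl group.

The one change between the two structures is the group on C1: a cyclopropyl group in the cyclopropyl member, an isopropyl group in the isopropyl member. C1 is the carbonyl carbon of the aldehyde, double-bonded to O7, and it gains a bond to hydrogen. The changed group therefore sits directly on a reacting atom, while its own atoms take part in none of the bonds that form or break. The alcohol in both members is methanol, with H5 on C5 and H4 on O4. Two bonds form, H5-C1 and H4-O7, and two break, H5-C5 and O4-H4. C5-O4 rises to a double bond, and C1-O7 drops to a single bond. Methanol gives formaldehyde in both members; the aldehyde gives cyclopropylmethanol in the cyclopropyl member and isobutanol in the isopropyl member.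

The two barriers have one kind of zero: the separated molecules; the geometries come from B3LYP-D3(BJ)/def2-SVP for both levels; a gap is called only where it is larger than 1.0 kcal/mol; electronic energy and the gas phase hold for every barrier here.

At B3LYP/def2-SVP, the cyclopropyl member has a barrier of 28.5 kcal/mol and the isopropyl member one of 26.1 kcal/mol: the isopropyl member has the lower one, by 2.4 kcal/mol.

At B3LYP-D3(BJ)/def2-SVP the barrier is 25.2 kcal/mol for the cyclopropyl member and 22.3 kcal/mol for the isopropyl member, a gap of 2.9 kcal/mol with the isopropyl member as the lower.

The barriers move by -3.3 kcal/mol for the cyclopropyl member and by -3.8 kcal/mol for the isopropyl member between B3LYP/def2-SVP and B3LYP-D3(BJ)/def2-SVP; the gap, the isopropyl member's barrier less the cyclopropyl member's, goes from -2.4 kcal/mol to -2.9 kcal/mol: a move of 0.5 kcal/mol.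

Taking the counted pairs of the class together, 250 pairs of 226 reactions, by size, the median move is 5.2 kcal/mol for a barrier and 0.6 kcal/mol for a gap, and eight gaps of ten move by 1.2 kcal/mol or less; counted over the 144 pairs whose gap is called at B3LYP/def2-SVP: the same order at B3LYP-D3(BJ)/def2-SVP in 111, the other order in none, too close to call in 33; this pair is one of those counted.

As for a further pair of this class, carry the gap over from B3LYP/def2-SVP to B3LYP-D3(BJ)/def2-SVP unchanged and allow 1.2 kcal/mol, which covers eight cases of ten; a single barrier is another matter: its median move, 5.2 kcal/mol, is at least twice the gap's, 0.6 kcal/mol; these numbers are on the change of level alone, not on how true either level is.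

The gap of this pair moves by 0.5 kcal/mol, which lies within the 1.2 kcal/mol of eight in ten; the pair's order holds: the isopropyl member has the lower barrier at B3LYP/def2-SVP and at B3LYP-D3(BJ)/def2-SVP.

How often such an estimate holds was counted on some computed cases of the class; for further cases it may hold less often.

The barriers are better taken from ωB97M-V/def2-TZVP, which on the same geometries gives 33.4 kcal/mol for the cyclopropyl member and 30.5 kcal/mol for the isopropyl member.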